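`[N-:9]=[N+:8]=[O:7].COC(=O)[C:1]1=[CH:4]C(=O)C=CC1=O`
`[N-:9]=[N+:8]=[O:7].COC(=O)C1=CC(=O)[CH:3]=[CH:2]C1=O`

The ring of `COC(=O)C1=CC(=O)C=CC1=O` has six atoms and two ketone carbonyl groups set opposite each other. C1 carries the ester group and is joined by a double bond to C4, which carries one hydrogen. C2 and C3 form the second ring double bond, and each carries one hydrogen. C1 and C2 flank one ring carbonyl, while C3 and C4 flank the other. The partner `[N-:9]=[N+:8]=[O:7]` is a chain of three atoms, N9, N8 and O7, with a positive formal charge on N8 and a negative one on N9. Its two ends, N9 and O7, each bond to one carbon of a ring double bond, and the reacting atoms form a ring of five atoms at the transition state.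

Two double bonds and two orientations of the chain give four paths. Path 3 forms O7-C3 and N9-C2 and leads to `COC(=O)C1=CC(=O)[C@@H:3]2[O:7][N:8]=[N:9][C@@H:2]2C1=O`. Path 1 forms O7-C1 and N9-C4 and leads to `COC(=O)[C@@:1]12[O:7][N:8]=[N:9][C@@H:4]1C(=O)C=CC2=O`. Path 4 forms O7-C2 and N9-C3 and leads to `COC(=O)C1=CC(=O)[C@@H:3]2[N:9]=[N:8][O:7][C@@H:2]2C1=O`. Path 2 forms O7-C4 and N9-C1 and leads to `COC(=O)[C@:1]12[N:9]=[N:8][O:7][C@H:4]1C(=O)C=CC2=O`. On every path O7-N8 drops to a single bond. The attacked ring double bond drops to a single bond as well.

The forecaster reasoned that N9 should be the nucleophilic end of the dipole and should bond to the more electrophilic alkene carbon, but this premise is probably mistaken, as the nucleophilic end of nitrous oxide is usually taken to be the oxygen. It reasoned that the double bond between C1 and C4 would be the more electron-poor one and that the withdrawal would be concentrated at C4. The forecaster expected that path 1 would have the lowest barrier because N9 would meet the most electrophilic carbon. The forecaster argued that path 2 would have the highest barrier because N9 would have to bond to a carbon that would become quaternary, with what it took to be mismatched polarity. The forecaster judged that paths 3 and 4 would lie between these two because no quaternary centre would form but the ester activation would be missing. The forecaster expected that path 3 would come just below path 4 because C2 should be the marginally better site for N9.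

The level is ωB97M-V/def2-TZVP//B3LYP-D3(BJ)/def2-SVP in the gas phase and the energies are given in electronic energy, unless something else is named; a barrier is counted from the separated molecules. As to the four barriers, the blind forecast that the barriers would rise in the order path 1, path 3, path 4 and path 2 does not hold: in rising order of the barrier in electronic energy above the separated molecules at ωB97M-V/def2-TZVP//B3LYP-D3(BJ)/def2-SVP in the gas phase: path 4, 29.5 kcal/mol, and path 2, 29.6 kcal/mol, and path 3, 29.6 kcal/mol, about the same; path 1, 31.0 kcal/mol. For the pair of paths through C2 and C3, the barrier in electronic energy above the separated molecules at ωB97M-V/def2-TZVP//B3LYP-D3(BJ)/def2-SVP in the gas phase of path 3 and that of path 4 lie 0.1 kcal/mol apart, which counts as about the same. Path 4 and path 3 lie too close to name a winner. Across the series the barriers cover a range of 1.5 kcal/mol between the lowest and the highest value of the barrier in electronic energy above the separated molecules at ωB97M-V/def2-TZVP//B3LYP-D3(BJ)/def2-SVP in the gas phase in the series.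

The saddle points themselves are described by the lengths of the two new bonds and by their change in bond order; by bond order is meant the Wiberg bond order in the IAO basis, at B3LYP-D3(BJ)/def2-SVP. The optimised structure on path 3 has O7-C3 at 2.01 Å and N9-C2 at 1.94 Å at the transition state of path 3. The two forming bonds have made 46% of their change in bond order on average. The saddle point of path 1 has O7-C1 at 2.07 Å and N9-C4 at 1.85 Å at the transition state of path 1, and at the transition state of path 1, O7-C1 is less advanced than N9-C4. The two forming bonds have made 46% of their change in bond order on average at the transition state of path 1. Path 4 shows O7-C2 at 1.99 Å and N9-C3 at 1.95 Å at the transition state of path 4. The two forming bonds have made 46% of their change in bond order on average. Path 2 shows O7-C4 at 1.92 Å and N9-C1 at 2.00 Å at the transition state of path 2. The two forming bonds have made 48% of their change in bond order on average. The transition state is central in all four paths. How evenly do the two new bonds advance on each path? In rising order of the synchronicity at the transition state: path 1, 0.79; path 3, 0.90, and path 4, 0.92, about the same; path 2, 0.99.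

Each product also has its own energy relative to the starting molecules. Path 3 comes to a reaction energy on path 3 of -1.4 kcal/mol in electronic energy between the separate, relaxed molecules of the two sides at ωB97M-V/def2-TZVP//B3LYP-D3(BJ)/def2-SVP in the gas phase. Path 1 comes to a reaction energy on path 1 of -2.2 kcal/mol in electronic energy between the separate, relaxed molecules of the two sides at ωB97M-V/def2-TZVP//B3LYP-D3(BJ)/def2-SVP in the gas phase. Path 4 comes to a reaction energy on path 4 of -1.7 kcal/mol in electronic energy between the separate, relaxed molecules of the two sides at ωB97M-V/def2-TZVP//B3LYP-D3(BJ)/def2-SVP in the gas phase. Path 2 comes to a reaction energy on path 2 of -0.5 kcal/mol in electronic energy between the separate, relaxed molecules of the two sides at ωB97M-V/def2-TZVP//B3LYP-D3(BJ)/def2-SVP in the gas phase.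

The energies of the optimisations themselves give a second set of barriers. Path 3 has a barrier on path 3 of 25.7 kcal/mol in electronic energy above the separated molecules at B3LYP-D3(BJ)/def2-SVP in the gas phase. Path 1 has a barrier on path 1 of 26.2 kcal/mol in electronic energy above the separated molecules at B3LYP-D3(BJ)/def2-SVP in the gas phase. Path 4 has a barrier on path 4 of 25.7 kcal/mol in electronic energy above the separated molecules at B3LYP-D3(BJ)/def2-SVP in the gas phase. Path 2 has a barrier on path 2 of 26.1 kcal/mol in electronic energy above the separated molecules at B3LYP-D3(BJ)/def2-SVP in the gas phase.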